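The bonds to be made in `[N-:6]=[N+:4]=[O:7].CCCC[C:8]#[CH:3]>>CCCC[c:8]1[o:7][n:4][n:6][cH:3]1` are O7-C8 and N6-C3. The step drawn here, read from left to right, is a 1,3-dipolar cycloaddition of nitrous oxide to an alkyne. Nitrous oxide, `[N-:6]=[N+:4]=[O:7]`, is an open chain of three atoms, N6, N4 and O7, drawn with two double bonds, a formal negative charge on the terminal N6 and a formal positive charge on N4. The partner, `[CH:3]#[C:8]CCCC`, is a terminal alkyne: C3 carries a hydrogen, C8 carries a butyl chain, and a triple bond joins the two carbons. The two ends of the chain, O7 and N6, are the atoms that take up the new bonds. O7-N4 drops to a single bond, and C8-C3 is drawn as a double bond in the product. What is new in the product is a neutral five-membered ring, in which C8 bears O7 beside the butyl chain and C3 bears N6 beside its hydrogen. The two barriers are taken from the separated molecules; one level serves throughout, B3LYP-D3(BJ)/def2-SVP, for geometries and harmonic frequencies too; free energies are for ideal gases at 1 atm each, 298.15 K; in this class two molecules meet at the saddle point. To reach a free energy of activation the electronic barrier is corrected for zero-point energy, for thermal enthalpy and, through minus the temperature times its change, for entropy. The electronic barrier of this step, 22.7 kcal/mol, becomes 33.3 kcal/mol in free energy: the correction amounts to +10.6 kcal/mol. Taken alone the entropy term amounts to +10.7 kcal/mol; joining two freely moving molecules into one unit at the saddle point trades translation and rotation for vibration. The median of the corrections over 119 counted steps of this class is +11.0 kcal/mol; between +10.5 kcal/mol and +12.3 kcal/mol lie four of five; the step told here lies inside that range. Add 11.0 kcal/mol to a further step's electronic barrier to estimate its barrier in free energy; of the class's counted steps at least four in five lay within the margin, 1.3 kcal/mol. The rule's answer for this step is 33.7 kcal/mol, the calculated barrier 33.3 kcal/mol; they part by 0.4 kcal/mol: inside the margin.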